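Which bonds are lost, and which change their order, in the step `CCC[C@@H:4]1[CH2:2][O:7][C:8]1=O>>CCC[CH:4]=[C:8]=O.[CH2:2]=[O:7]`?

On the left stands `CCC[C@@H:4]1[CH2:2][O:7][C:8]1=O`. C4 carries a propyl group and one hydrogen and is the stereocentre of the molecule. C2 is a methylene carbon, O7 is the ring oxygen, and C8 is the carbonyl carbon, with its oxygen outside the ring. The step drawn here, read from left to right, is a [2+2] cycloreversion of a beta-lactone to a ketene and a carbonyl compound.

The reactant has a four-membered ring. Its two bonds C4-C2 and O7-C8 break, and the ring is gone. The right side holds two molecules. One is the ketene `CCC[CH:4]=[C:8]=O`. The other is formaldehyde `[CH2:2]=[O:7]`. C4-C8 rises to a double bond in the ketene, where C8 now carries two double bonds and C4 is a stereocentre no longer. C2-O7 rises to a double bond in formaldehyde. Neither product holds a bond between two atoms that are unbonded in the reactant.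

The class is one in which one molecule becomes two; energies, geometries and harmonic frequencies alike come from B3LYP-D3(BJ)/def2-SVP, gas phase; the two reaction energies told here are taken between the separate, relaxed molecules of the two sides, as the product side's energy less the reactant side's. For this step the calculation gives a reaction energy of 37.7 kcal/mol in electronic energy and of 31.9 kcal/mol with zero-point energy: its correction is -5.8 kcal/mol. Every vibration keeps some energy even at absolute zero, its zero-point energy; one molecule ends as two, so some vibrations have turned into free motion, and the product side holds less zero-point energy. Over all 8,144 computed steps in which one molecule becomes two, whatever their class, none larger than 24 non-hydrogen atoms, around a median of -3.8 kcal/mol, four in five of the corrections lie from -5.0 kcal/mol to -2.4 kcal/mol; for a step whose class is not counted, that gives: electronic reaction energy less 3.8 kcal/mol, margin 1.4 kcal/mol. Among 167 counted steps of this class the median correction is -5.1 kcal/mol; -5.8 kcal/mol to -4.6 kcal/mol holds four in five; the step told here stands at the lower end of that range. To estimate the reaction energy with zero-point energy of a further step of this class, take 5.1 kcal/mol off its electronic reaction energy and allow 0.7 kcal/mol (how far that range reaches from its median); such a margin covers the correction alone and says nothing of how accurate either reaction energy is. Worked on this step, the rule by the count of molecules gives 33.9 kcal/mol; computed: 31.9 kcal/mol; 2.0 kcal/mol apart, outside the count's margin of 1.4 kcal/mol. The class's rule, worked likewise: 37.7 kcal/mol less 5.1 kcal/mol gives 32.6 kcal/mol, 0.7 kcal/mol from the computed 31.9 kcal/mol, inside the class's margin of 0.7 kcal/mol; of the two the class's rule lands nearer.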